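The bonds to be made and broken are read from the labelled reaction `C/[N:9]=[C:8](\C(F)(F)F)[O:3][c:6]1ccc(F)cc1>>C[N:9]([C:8](C(F)(F)F)=[O:3])[c:6]1ccc(F)cc1`: C6-N9 is the new bond on the product side, and C6-O3 is the bond that is gone. The step drawn here, read from left to right, is a Chapman rearrangement. The two sides are isomers, and neither carries a formal charge. On the left stands an imidate, in which C8 is double-bonded to N9 and single-bonded to O3. N9 carries a methyl group and has no bond to the aromatic ring. C8 bears a trifluoromethyl group. O3 links C8 to C6, a ring carbon of a para-fluorophenyl group, and the fluorine stands opposite C6 across that ring. In this molecule, the chain C6, O3, C8, N9 places O3 and C8 between the two atoms of the new bond. On the right stands a trifluoroacetamide. Its nitrogen, N9, has three carbon neighbours: the methyl carbon, the carbonyl carbon C8 and the ring carbon C6. O3 is now a carbonyl oxygen, attached to C8 alone. Between the two sides, O3-C8 rises to a double bond and C8-N9 drops to a single bond. The aryl group is bound through oxygen on the left and through nitrogen on the right, and C6 is its point of attachment on both sides. The geometries come from B3LYP-D3(BJ)/def2-SVP and stay the same at both levels; by reaction energy is meant the difference between the reactant and the product, each at its lowest located minimum; all energies are electronic energies in the gas phase. The reaction energy of this step is -21.9 kcal/mol at B3LYP-D3(BJ)/def2-SVP, -21.3 kcal/mol at B3LYP-D3(BJ)/def2-TZVP; that is a shift of +0.6 kcal/mol. Among the 151 steps counted for this class, shifts run from +0.2 kcal/mol to +1.6 kcal/mol in eight cases of ten, with a median of +1.0 kcal/mol; among those counted, this step lies inside that span. For a further step of this class, its reaction energy at B3LYP-D3(BJ)/def2-SVP plus 1.0 kcal/mol stands for the one at B3LYP-D3(BJ)/def2-TZVP, allowing 0.8 kcal/mol (how far the span above reaches from its median); the margin tells how well the one level can stand in for the other in this class, not how accurate either is. Applied to this step, the rule turns -21.9 kcal/mol into -20.9 kcal/mol (plus 1.0 kcal/mol); the calculation at B3LYP-D3(BJ)/def2-TZVP has -21.3 kcal/mol; the difference, 0.4 kcal/mol, is inside the margin.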